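Which bonds change between the labelled atoms in `CCC(=O)[C:2]1=[CH:3][CH:1]=[CH:6][CH2:9][S:10](=O)(=O)[CH2:5]1>>CCC(=O)[C:2](/[CH:3]=[CH:1]\[CH:6]=[CH2:9])=[CH2:5].O=[S:10]=O`, and how far does the computed barrier of this step shift?

The step drawn here, read from left to right, is a cheletropic loss of sulfur dioxide from a 2,7-dihydrothiepine 1,1-dioxide to a hexa-1,3,5-triene whose middle double bond is cis along the chain.

S10 carries two oxo oxygens and is flanked by two methylene carbons, C5 and C9, in a seven-membered ring. C5 is bonded to C2, which bears a propanoyl group through its ketone carbon. C9 is bonded to C6, a ring carbon with one hydrogen and no substituent; C1 and C3, which lie between C6 and C2, also carry one hydrogen each. The two flanks of S10 differ as drawn: the C5 side reaches the ketone-bearing C2, the C9 side the unsubstituted C6. C9-S10 breaks and C5-S10 breaks, and S10 departs with both its oxygens. C2-C5 rises to a double bond, as do C9-C6 and C1-C3. C3-C2 drops to a single bond, and C6-C1 drops to a single bond. The open chain of the product runs through C2, C3, C1 and C6, with C5 and C9 as its two ends.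

Nothing was optimised in a solvent model: the gas-phase geometries are kept, and the energy in such a model is computed on them as they are; one level serves throughout, B3LYP-D3(BJ)/def2-SVP, and the energies are electronic; as its zero a barrier has the reactant at its lowest located minimum. For this step the calculation gives a barrier of 20.5 kcal/mol in the gas phase and of 21.4 kcal/mol in a conductor-like polarizable continuum model of toluene, and the shift is +0.9 kcal/mol. Looking at all 137 counted steps of this class, the barrier shifts by a median of +0.6 kcal/mol, in eight of ten steps by +0.1 kcal/mol to +0.8 kcal/mol; this step belongs to those counted and lies above that span. Should a further step of the class come up, the class's rule gives that step's barrier in the conductor-like model of toluene as the one in the gas phase plus 0.6 kcal/mol; the margin that goes with the estimate is 0.5 kcal/mol, the farthest that the span runs from its median; the margin tells how well the one medium's barrier can stand in for the other's, nothing on the continuum model's accuracy; more than half of the median shift is margin here (0.5 kcal/mol of 0.6 kcal/mol): the direction carries to a further step, the size much less so. Worked through for this step, 20.5 kcal/mol plus 0.6 kcal/mol equals 21.1 kcal/mol; in the conductor-like model of toluene the calculation finds 21.4 kcal/mol; the gap, 0.3 kcal/mol, lies inside the margin; had nothing been added, 0.9 kcal/mol would lie between the two; the margin goes by the span's longer side, so a step past the end that lies nearer the median may still be inside it. B3LYP-D3(BJ)/def2-SVP puts this step's gas-phase barrier too low: on the same geometries ωB97M-V/def2-TZVP gives 37.1 kcal/mol.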